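A: Look at the groups in `CS[C:6]([O:1][C@@H:7](CC1OCCO1)[CH2:8]C)=[S:5]>>C/[CH:8]=[CH:7]\CC1OCCO1.CS[C:6](=[O:1])[SH:5]`. C7 carries O1 and a methylene group bonded to a dioxolane ring, and its neighbour C8 carries a methyl group and H8. O1 joins C7 to C6, and C6 holds S5 as a thiocarbonyl sulfur beside a methylthio group.

B: Which bonds have to change?

A: H8-S5 forms, while H8-C8 and C7-O1 break. C8-C7 rises to a double bond, O1-C6 rises to a double bond, and C6-S5 drops to a single bond. The reacting atoms form a ring of six atoms at the transition state.

A: As drawn, from left to right, this step is a Chugaev elimination.

B: What would one expect from these structures alone?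

A: The forecaster reasoned that S5 was a soft and polarizable base and that the C7-O1 bond was weak and polar. The forecaster concluded that the transition state should be reached with ease. The forecaster judged that forming the cis alkene would add some extra cost to the barrier. The forecaster reasoned that trading C7-O1 and H8-C8 for H8-S5, a carbon-carbon pi bond and a strong carbonyl would release electronic energy as one molecule became two.

B: Now the calculation. How high is the climb?

A: First the convention: unless something else is named, an energy here is an electronic energy at ωB97M-V/def2-TZVP on geometries from B3LYP-D3(BJ)/def2-SVP in the gas phase and a barrier is counted from the reactant at its lowest located minimum. The saddle point stands at a barrier of 43.2 kcal/mol above the reactant at its lowest located minimum, in electronic energy at ωB97M-V/def2-TZVP//B3LYP-D3(BJ)/def2-SVP in the gas phase. The blind forecast of 34.0 kcal/mol for the barrier in electronic energy above the reactant at its lowest located minimum at ωB97M-V/def2-TZVP//B3LYP-D3(BJ)/def2-SVP in the gas phase came out 9.2 kcal/mol too low.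

B: What does zero-point energy mean for that figure?

A: Zero-point energy is the energy of vibration that a molecule keeps even in its lowest state. With that term the step shows a barrier of 39.1 kcal/mol above the reactant at its lowest located minimum, in electronic energy with zero-point energy at ωB97M-V/def2-TZVP//B3LYP-D3(BJ)/def2-SVP in the gas phase.

B: And enthalpy?

A: Enthalpy brings a barrier of 39.3 kcal/mol above the reactant at its lowest located minimum, in enthalpy at ωB97M-V/def2-TZVP//B3LYP-D3(BJ)/def2-SVP in the gas phase.

B: Free energy?

A: Here we reach a barrier of 38.5 kcal/mol above the reactant at its lowest located minimum, in free energy (harmonic, 1 atm) at ωB97M-V/def2-TZVP//B3LYP-D3(BJ)/def2-SVP in the gas phase. The treatment of the low modes gives a barrier of 38.7 kcal/mol above the reactant at its lowest located minimum, in free energy (low modes after Grimme, 1 atm) at ωB97M-V/def2-TZVP//B3LYP-D3(BJ)/def2-SVP in the gas phase.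

B: What about the standard state?

A: Next come a barrier of 38.5 kcal/mol above the reactant at its lowest located minimum, in free energy (harmonic, 1 M) at ωB97M-V/def2-TZVP//B3LYP-D3(BJ)/def2-SVP in the gas phase and a barrier of 38.7 kcal/mol above the reactant at its lowest located minimum, in free energy (low modes after Grimme, 1 M) at ωB97M-V/def2-TZVP//B3LYP-D3(BJ)/def2-SVP in the gas phase.

B: Where does the step lead?

A: The path has a reaction energy that comes to 8.5 kcal/mol between the minima at the two ends of the path, in electronic energy at ωB97M-V/def2-TZVP//B3LYP-D3(BJ)/def2-SVP in the gas phase. It also has a reaction energy that comes to 7.6 kcal/mol between the minima at the two ends of the path, in electronic energy at B3LYP-D3(BJ)/def2-SVP in the gas phase. The step shows a reaction energy that comes to 14.0 kcal/mol between the separate, relaxed molecules of the two sides, in electronic energy at ωB97M-V/def2-TZVP//B3LYP-D3(BJ)/def2-SVP in the gas phase. The blind forecast of -5.0 kcal/mol for the reaction energy in electronic energy between the separate, relaxed molecules of the two sides at ωB97M-V/def2-TZVP//B3LYP-D3(BJ)/def2-SVP in the gas phase came out 19.0 kcal/mol too low.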